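Which bonds have to be made and broken in `CO[C:7](=[CH2:8])[CH-:3][N+:1]#[C:6]c1ccccc1F>>CO[C:7]1=[CH:3][N:1]=[C:6](c2ccccc2F)[CH2:8]1`? One new bond has to be made, C6-C8, and the drawing marks none as broken outright. Three drawn bonds change their multiplicity: C7-C8 drops to a single bond, C3-C7 rises to a double bond, and C6-N1, triple on the left, drops to a double bond on the right. The drawn reactant carries a formal plus on N1 and a formal minus on C3; the drawn product carries neither. C6-C8 closes a ring of five atoms: C6, C8, C7, C3 and N1. The fluorophenyl group on C6 and the methoxy group on C7 are drawn on both sides.

As drawn, from left to right, this step is a 1,5-electrocyclisation of a C-vinyl nitrile ylide.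

What has to be known next? A barrier is always a barrier at some level, so a careful reader asks where the structures come from. The saddle point and the minima on both sides were optimised at B3LYP-D3(BJ)/def2-SVP, and every other level in this text is a single point on those structures. Three questions stay open. How far does the barrier differ from level to level? How high is it at each of them? And what reaction energy belongs to each?

The level is B3LYP-D3(BJ)/def2-SVP in the gas phase, the energies are given in electronic energy and a barrier is counted from the reactant at its lowest located minimum, unless something else is named.

The shifts come first. What does the first of the single points do? With B3LYP-D3(BJ)/def2-SVP as the reference, M06-2X/6-31G(d)//B3LYP-D3(BJ)/def2-SVP moves the barrier, counted from the reactant at its lowest located minimum, by no more than 0.2 kcal/mol, in electronic energy in the gas phase: the two values count as about the same. And what of the change of basis set? With B3LYP-D3(BJ)/def2-SVP as the reference, M06-2X/def2-TZVP//B3LYP-D3(BJ)/def2-SVP moves the barrier, counted from the reactant at its lowest located minimum, by no more than 1.0 kcal/mol, in electronic energy in the gas phase: the two values count as about the same. The next functional has to be checked on its own terms. With B3LYP-D3(BJ)/def2-SVP as the reference, ωB97M-V/def2-TZVP//B3LYP-D3(BJ)/def2-SVP gives a barrier, counted from the reactant at its lowest located minimum, that is 2.0 kcal/mol lower, in electronic energy in the gas phase. One level remains to be examined. With B3LYP-D3(BJ)/def2-SVP as the reference, ωB97X-D/def2-TZVP//B3LYP-D3(BJ)/def2-SVP moves the barrier, counted from the reactant at its lowest located minimum, by no more than 0.3 kcal/mol, in electronic energy in the gas phase: the two values count as about the same.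

A shift says nothing until the values themselves stand beside it, so what are the barriers? One set of structures, the saddle point and the minima on both sides as optimised at B3LYP-D3(BJ)/def2-SVP, gives a barrier in electronic energy above the reactant at its lowest located minimum in the gas phase of 13.7 kcal/mol at B3LYP-D3(BJ)/def2-SVP, 13.5 kcal/mol at M06-2X/6-31G(d), 14.7 kcal/mol at M06-2X/def2-TZVP, 11.7 kcal/mol at ωB97M-V/def2-TZVP and 13.4 kcal/mol at ωB97X-D/def2-TZVP.

Now the reaction energies, which a careful reader wants level by level as well. The level of the geometry itself assigns the step a reaction energy of -43.0 kcal/mol at B3LYP-D3(BJ)/def2-SVP in the gas phase, in electronic energy, between the reactant and the product, each at its lowest located minimum. The single points open with a reaction energy of -50.6 kcal/mol at M06-2X/6-31G(d)//B3LYP-D3(BJ)/def2-SVP in the gas phase, in electronic energy, between the reactant and the product, each at its lowest located minimum. Next comes a reaction energy of -46.6 kcal/mol at M06-2X/def2-TZVP//B3LYP-D3(BJ)/def2-SVP in the gas phase, in electronic energy, between the reactant and the product, each at its lowest located minimum. Then comes a reaction energy of -49.5 kcal/mol at ωB97M-V/def2-TZVP//B3LYP-D3(BJ)/def2-SVP in the gas phase, in electronic energy, between the reactant and the product, each at its lowest located minimum. The series closes with a reaction energy of -47.9 kcal/mol at ωB97X-D/def2-TZVP//B3LYP-D3(BJ)/def2-SVP in the gas phase, in electronic energy, between the reactant and the product, each at its lowest located minimum.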